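`Br[C+]([CH:7]=[CH2:1])[CH:9]=[CH2:3]>>BrC1=[CH:9][CH2:3][CH2:1][CH+:7]1`

`CC(C)(C)[C+]([CH:7]=[CH2:1])[CH:9]=[CH2:3]>>CC(C)(C)C1=[CH:9][CH2:3][CH2:1][CH+:7]1`

Read from left to right, both reactions drawn here are of one class: each is a 4 pi electrocyclic ring closure of a pentadienyl cation.

Same in both reactions: a chain of five carbons with the formal positive charge on the middle one, which carries no label and holds two vinyl arms, C7 with its terminal C1 and C9 with its terminal C3. The chain ends join: C1-C3 forms. C1-C7 drops to a single bond, and C9-C3 drops to a single bond. A double bond now stands between C9 and the middle carbon, and the formal charge stands on C7. The one group that is changed sits on the middle carbon: bromine in the bromo member, a tert-butyl group in the tert-butyl member. That carbon is bonded to C7 and C9 and lies two bonds from each of C1 and C3. Each product is a five-membered carbon ring with one double bond, and the group stays on a ring carbon of that double bond.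

A barrier means, for both members, the height above the reactant at its lowest located minimum; one set of geometries, from B3LYP-D3(BJ)/def2-SVP, serves both kinds of energy, and the harmonic frequencies come from there too; the numbers compared are barriers at B3LYP-D3(BJ)/def2-SVP in the gas phase; gaps of 1.0 kcal/mol or less are left uncalled; a zero-point-corrected energy holds the electronic energy and the zero-point energy of the harmonic vibrations.

In electronic energy the barrier is 14.1 kcal/mol for the bromo member and 7.8 kcal/mol for the tert-butyl member; between the two lies a gap of 6.3 kcal/mol, the tert-butyl member being the lower.

In the zero-point-corrected energy the calculation gives 13.7 kcal/mol for the bromo member and 7.3 kcal/mol for the tert-butyl member; the tert-butyl member's is the lower by 6.4 kcal/mol.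

Going from electronic energy to the zero-point-corrected energy, the barrier of the bromo member moves by -0.4 kcal/mol, that of the tert-butyl member by -0.5 kcal/mol; the gap, the tert-butyl member's barrier less the bromo member's, goes from -6.3 kcal/mol to -6.4 kcal/mol: a move of 0.1 kcal/mol.

Taking the counted pairs of the class together, 44 pairs of 31 reactions, 0.6 kcal/mol is the median size of a barrier's move and 0.1 kcal/mol that of a gap's; eight of ten gaps move by 0.3 kcal/mol or less; the order that is called in electronic energy, in 39 pairs, stands in the zero-point-corrected energy in 39, is turned round in none and is too close to call in none; this pair is one of those counted.

For a further pair of this class, carry the gap over from electronic energy to the zero-point-corrected energy unchanged and allow 0.3 kcal/mol, which covers eight cases of ten; a barrier by itself moves by 0.6 kcal/mol in the median, at least twice as far as a gap (0.1 kcal/mol); how true the harmonic treatment is lies outside these numbers.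

This pair's own move of the gap, 0.1 kcal/mol, lies within the 0.3 kcal/mol of eight in ten; and the order stands: the lower barrier is the tert-butyl member's in electronic energy and in the zero-point-corrected energy.

How often such an estimate holds was counted on some computed cases of the class; for further cases it may hold less often.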